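Seeing `Cl[C:4]([CH:10]=[C:5]=[O:2])=[O:8].[CH2:9]=[O:3]>>Cl[C:4]1=[CH:10][C:5](=[O:2])[O:3][CH2:9][O:8]1`, the forecaster thought at once of a ring closing across two molecules. The step drawn here, read from left to right, is a [4+2] cycloaddition of an alpha-oxoketene with a carbonyl compound to a 1,3-dioxin-4-one. Partner A is `[O:2]=[C:5]=[CH:10][C:4](=[O:8])Cl`, which bears O2, C4, C5, O8 and C10, and partner B is `[CH2:9]=[O:3]`, which bears O3 and C9.

Let me walk you through the drawing before anyone reasons about it. What do you have on the left? In partner A, C4 bears the chlorine, is double-bonded to O8 and is joined by a single bond to C10. C10 carries one hydrogen and is double-bonded to C5, and C5 is double-bonded to O2. Partner B is a plain carbonyl group, with two hydrogens on C9 and a double bond to O3. Which bonds must you make? O8-C9 forms and C5-O3 forms. The product is a six-membered ring. What happens to the rest? C4-C10 gains double-bond character, while O8-C4, C10-C5 and C9-O3 each drop to a single bond. The chlorine stays on C4, and O2 stays outside the ring on C5.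

Now put yourself in the forecaster's chair, with no number in front of you. Where would the attack come from? The forecaster reasoned that C5 would offer an empty in-plane orbital. It reasoned that O3 would offer an in-plane lone pair to that orbital, at a small cost in distortion for either partner. The chlorine should pull electron density from the ketene and make C5 more electrophilic. O8 should then add to the carbonyl carbon C9 to close the ring.

What about the saddle point itself? The forecaster argued that bond formation at C5 would cost little rehybridization. It expected C5-O3 to be well advanced there. It expected O8-C9 to trail clearly. The forecaster guessed a length for each of the two bonds from those thoughts.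

How high would the climb be? The forecaster reasoned that orbital symmetry would impose no penalty. It thought that the pull of the chlorine should ease the climb. The forecaster guessed a figure for the barrier from those two points. And where on the path would the saddle point lie? The forecaster expected two new sigma bonds to release a lot of energy. It concluded that the transition state should resemble the separated molecules, with the ketene unit still close to linear and partner B still close to planar. It judged the transition state early.

Now turn to the calculation, and take the geometry. The saddle point has a single imaginary frequency of 180i cm-1. Which atoms move in it? Of the stretching of the two forming bonds in the imaginary mode, O8-C9 makes up 43%; of the stretching of the two forming bonds in the imaginary mode, C5-O3 makes up 57%.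

How long are the two bonds there? Take the bond to C9. The optimised structure has O8-C9 measuring 2.16 Å at the transition state, and the forecast of 2.15 Å for O8-C9 was 0.01 Å too short, which counts as a hit. Then the bond to C5: you find C5-O3 measuring 1.95 Å. The forecast of 1.85 Å for C5-O3 was 0.10 Å too short, which counts as a hit. For scale, the path closes with O8-C9 measuring 1.43 Å at the product end of the path and C5-O3 measuring 1.39 Å.

And how far have the bonds come by that point? Charges are IAO charges and bond orders are Wiberg bond orders in the IAO basis, at B3LYP-D3(BJ)/def2-SVP. At the saddle point you read an O8-C9 bond order of 0.18 at the transition state and a C5-O3 bond order of 0.30. The chain of partner A shows a C4-C10 bond order of 1.23, an O8-C4 bond order of 1.67 and a C10-C5 bond order of 1.41. On average the two forming bonds stand at 25% of their change in bond order. Along the path the bonds change in one stage. The calculation assigns a synchronicity of 0.79 at the transition state. Where on the path does that place the saddle point? The blind forecast that the transition state would be early holds: the saddle point is early.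

Which way does the charge run? Partner B has given up 0.11 e of charge at the transition state, and partner A has taken up 0.11 e of charge at the transition state. The frontier orbitals come next. The gap from the HOMO of partner B to the LUMO of partner A at B3LYP-D3(BJ)/def2-SVP, 5.0 eV, is smaller than the gap from the HOMO of partner A to the LUMO of partner B at B3LYP-D3(BJ)/def2-SVP, 6.7 eV.

What does all of this cost? What follows is electronic energy at ωB97M-V/def2-TZVP on geometries from B3LYP-D3(BJ)/def2-SVP in the gas phase wherever nothing else is named, with each barrier counted from the separated molecules. The electronic distortion energy of partner A at B3LYP-D3(BJ)/def2-SVP in the gas phase, 15.8 kcal/mol, is larger than that of partner B, 1.7 kcal/mol. At this level, partner A pays more than the small cost that the forecaster expected for either partner. Against that distortion stands an electronic interaction energy of -17.0 kcal/mol between the two distorted partners at the transition state at B3LYP-D3(BJ)/def2-SVP in the gas phase. The step as a whole comes to a -25.1 kcal/mol reaction energy in electronic energy between the separate, relaxed molecules of the two sides at ωB97M-V/def2-TZVP//B3LYP-D3(BJ)/def2-SVP in the gas phase.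

Last comes the height of the barrier. Keeping the structures of the saddle point and of the minima on both sides as B3LYP-D3(BJ)/def2-SVP gave them, the barrier in electronic energy above the separated molecules in the gas phase is 6.0 kcal/mol at M06-2X/6-311+G(d,p), 3.0 kcal/mol at M06-2X/6-31G(d), 2.4 kcal/mol at PBE0-D3(BJ)/def2-TZVP and 5.1 kcal/mol at ωB97M-V/def2-TZVP. The blind forecast of 12.0 kcal/mol for the barrier in electronic energy above the separated molecules at ωB97M-V/def2-TZVP//B3LYP-D3(BJ)/def2-SVP in the gas phase was 6.9 kcal/mol too high.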